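I start with what is drawn. `C=C[C:5]#[N+:6][O-:3]` has a vinyl group on C5. C5 is joined to N6, and N6 carries O3, which has no other neighbour. So this molecule has two open ends: a carbon with a group on it and a bare oxygen. `[CH2:2]=[C:4](Cl)C(=O)OC` has two alkene carbons. C4 carries the chlorine and the ester group. C2 is a bare methylene.

I see two ways to join these ends, and each closes a ring of five atoms. The substituted carbon at oxygen path is `C=C[C:5]#[N+:6][O-:3].COC(=O)[C:4](Cl)=[CH2:2]>>C=C[C:5]1=[N:6][O:3][C@@:4](Cl)(C(=O)OC)[CH2:2]1`. There C5-C2 forms and O3-C4 forms, C2-C4 drops to a single bond, and C5-N6 drops from a triple to a double bond. It ends in `C=CC1=NO[C@@](Cl)(C(=O)OC)C1`, with chlorine and ester on the carbon next to oxygen. The substituted carbon at carbon path is `C=C[C:5]#[N+:6][O-:3].COC(=O)[C:4](Cl)=[CH2:2]>>C=C[C:5]1=[N:6][O:3][CH2:2][C@:4]1(Cl)C(=O)OC`. There C5-C4 forms and O3-C2 forms, C4-C2 drops to a single bond, and C5-N6 drops from a triple to a double bond. It ends in `C=C[C:5]1=[N:6][O:3][CH2:2][C@:4]1(Cl)C(=O)OC`, with chlorine and ester on the carbon next to C5. In both transition states the ester carbonyl group is s-cis to the reacting double bond beside it, and in each the reacting atoms form a ring of five atoms.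

The forecaster reasoned that C5 would be the more encumbered end of the dipole. The forecaster argued that joining C5 to C4 would force three substituents into close contact at the forming bond. It thought that joining C5 to C2 would keep them apart. It reasoned that the alkene carbon bonded to oxygen would take on partial positive character, and that chlorine and the ester could stabilize it at C4, but it was mistaken about the ester, which withdraws electrons and destabilizes positive charge there. On that premise, the forecaster judged that a methylene would bear that character less well. The forecaster expected that the substituted carbon at oxygen path would have the lower barrier. It guessed a size for the gap as well.

Energies are given in electronic energy at ωB97M-V/def2-TZVP//B3LYP-D3(BJ)/def2-SVP in the gas phase, unless something else is named, and a barrier is counted from the separated molecules. The blind forecast that the substituted carbon at oxygen path would have the lower barrier holds: the barrier in electronic energy above the separated molecules at ωB97M-V/def2-TZVP//B3LYP-D3(BJ)/def2-SVP in the gas phase on the substituted carbon at carbon path, 12.9 kcal/mol, is higher than that on the substituted carbon at oxygen path, 10.6 kcal/mol. As to the size of the gap, the blind forecast of 2.5 kcal/mol for the gap by which the substituted carbon at oxygen path would lie below the other, both barriers taken in electronic energy above the separated molecules at ωB97M-V/def2-TZVP//B3LYP-D3(BJ)/def2-SVP in the gas phase, came out 0.2 kcal/mol too large, which counts as a hit.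

The substituted carbon at oxygen path is favoured over the substituted carbon at carbon path, of the paths computed. Put as one difference, the barrier in electronic energy above the separated molecules at ωB97M-V/def2-TZVP//B3LYP-D3(BJ)/def2-SVP in the gas phase of the substituted carbon at carbon path lies 2.3 kcal/mol above that of the substituted carbon at oxygen path.

I turn to the rings at the end of each path. The reaction energy in electronic energy between the separate, relaxed molecules of the two sides at ωB97M-V/def2-TZVP//B3LYP-D3(BJ)/def2-SVP in the gas phase on the substituted carbon at oxygen path, -51.2 kcal/mol, is lower than that on the substituted carbon at carbon path, -46.1 kcal/mol.

Now I go back to the transition states and ask how far each new bond has come. Bond orders are Wiberg bond orders in the IAO basis, at B3LYP-D3(BJ)/def2-SVP. The transition state is early in both paths.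

I take the substituted carbon at oxygen path now. C5-C2 stands at 33% of its change in bond order at the transition state of the substituted carbon at oxygen path, and O3-C4 stands at 16% of its change in bond order. At the transition state of the substituted carbon at oxygen path, C5-C2 is further along than O3-C4.

I ask the same of the substituted carbon at carbon path. C5-C4 stands at 29% of its change in bond order at the transition state of the substituted carbon at carbon path, and O3-C2 stands at 33% of its change in bond order. O3-C2 and C5-C4 are about equally far along at the transition state of the substituted carbon at carbon path.

Then I set the two transition states side by side. The mean share of their change in bond order that the two forming bonds have made at the transition state of the substituted carbon at oxygen path, 24%, is smaller than that at the transition state of the substituted carbon at carbon path, 31%. The balance between the two forming bonds is my next question. The synchronicity at the transition state of the substituted carbon at oxygen path, 0.65, is smaller than that at the transition state of the substituted carbon at carbon path, 0.94.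

One comparison of barriers remains. The barrier in electronic energy above the separated molecules at B3LYP-D3(BJ)/def2-SVP in the gas phase on the substituted carbon at oxygen path, 5.2 kcal/mol, is lower than that on the substituted carbon at carbon path, 8.3 kcal/mol.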